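Start with what sits on the reacting carbons in `CC[CH:9]=[C:7]=O.C[C:1](C)=[C:2]=O>>CC[C@H:9]1[C:7](=O)[C:1](C)(C)[C:2]1=O`. As drawn, from left to right, this step is a [2+2] cycloaddition of two ketenes to a cyclobutane-1,3-dione. One ketene, `CC[CH:9]=[C:7]=O`, is ethylketene: its end carbon C9 carries an ethyl group and one hydrogen and is double-bonded to C7, the central ketene carbon, which carries only its oxygen. The other, `C[C:1](C)=[C:2]=O`, is dimethylketene: its end carbon C1 carries two methyl groups and no hydrogen and is double-bonded to C2, which also carries only its oxygen. The pairing is crosswise, end carbon of one ketene to central carbon of the other. The new bonds are C9-C2 and C7-C1; C9-C7 drops to a single bond, and so does C1-C2. What is new in `CC[CH:9]1[C:7](=O)[C:1](C)(C)[C:2]1=O` is a four-membered carbon ring, with the ketone carbons C7 and C2 opposite each other. Across the ring from C1, with its two methyl groups, lies C9, which now bears the ethyl group and one hydrogen. Counted from the separated molecules: electronic energies, gas phase, geometries from B3LYP-D3(BJ)/def2-SVP throughout. Between B3LYP/def2-SVP and B3LYP-D3(BJ)/def2-SVP this step's barrier moves by -7.2 kcal/mol: from 23.7 kcal/mol to 16.5 kcal/mol. Eight of ten of the 50 steps of its class computed alike show a move between -8.0 kcal/mol and -5.1 kcal/mol, with a median of -6.7 kcal/mol: this step lies inside that span. Take the barrier at B3LYP/def2-SVP of a next step computed alike and add the median of its class; the barrier at B3LYP-D3(BJ)/def2-SVP should lie within 1.6 kcal/mol of that: it held in eight of ten or more of these steps. With nothing added this step's barriers at B3LYP/def2-SVP and at B3LYP-D3(BJ)/def2-SVP lie 7.2 kcal/mol apart; with the median added the sum reads 17.0 kcal/mol and misses by 0.5 kcal/mol: within the allowance. The 50 steps counted include this step.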